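Which groups sit on the reacting atoms? The reaction as drawn is `[CH3:3][OH:4].C[C@H](c1ccoc1)[CH:7]=[O:5]>>[CH2:3]=[O:4].C[C@H](c1ccoc1)[CH2:7][OH:5]`. C3 bears H3, two further hydrogens and O4, and O4 bears H4. C7 bears one hydrogen and a double bond to O5, and its neighbouring carbon carries a methyl group and a furan ring. Two bonds form, H3-C7 and H4-O5, and two break, H3-C3 and O4-H4. C3-O4 rises to a double bond, and C7-O5 drops to a single bond.

The step drawn here, read from left to right, is an uncatalysed transfer of two hydrogens from an alcohol to a carbonyl group.

What should such a step cost? The forecaster reasoned that without acid, base or metal the two hydrogens in flight would have to carry all the charge reorganization at once. The forecaster argued that H3 would leave a carbon gaining scant stabilization. It reasoned that H3 would arrive at a carbon whose carbonyl bond would be only partly broken at the saddle point. The forecaster expected the groups beside C7 to have hardly any effect on the reacting centre. It reasoned that C3 would offer no substituent to stabilize developing positive character.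

And the balance of the two sides? The forecaster expected the oxidation of the smallest alcohol to be costly, because its aldehyde would have no alkyl group to stabilize the carbonyl. It reasoned that reducing the branched aldehyde would release somewhat less, because an alkyl-substituted carbonyl would already be stabilized. The net change should run uphill.

How high is the saddle point? What follows is electronic energy at ωB97M-V/def2-TZVP on geometries from B3LYP-D3(BJ)/def2-SVP in the gas phase wherever nothing else is named, with each barrier counted from the separated molecules. The calculation gives a 29.8 kcal/mol barrier in electronic energy above the separated molecules at ωB97M-V/def2-TZVP//B3LYP-D3(BJ)/def2-SVP in the gas phase. The blind forecast of 40.0 kcal/mol for the barrier in electronic energy above the separated molecules at ωB97M-V/def2-TZVP//B3LYP-D3(BJ)/def2-SVP in the gas phase lies 10.2 kcal/mol over the calculated value.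

Does that number stay put when the kind of energy changes? Zero-point energy is the vibrational energy that a molecule keeps even in its lowest state. Including it yields a 27.7 kcal/mol barrier in electronic energy with zero-point energy above the separated molecules at ωB97M-V/def2-TZVP//B3LYP-D3(BJ)/def2-SVP in the gas phase. Next stands a 26.4 kcal/mol barrier in enthalpy above the separated molecules at ωB97M-V/def2-TZVP//B3LYP-D3(BJ)/def2-SVP in the gas phase. Free energy brings a 39.8 kcal/mol barrier in free energy (harmonic, 1 atm) above the separated molecules at ωB97M-V/def2-TZVP//B3LYP-D3(BJ)/def2-SVP in the gas phase. Another handling of the low modes yields a 40.1 kcal/mol barrier in free energy (low modes after Grimme, 1 atm) above the separated molecules at ωB97M-V/def2-TZVP//B3LYP-D3(BJ)/def2-SVP in the gas phase. The change of standard state gives a 37.9 kcal/mol barrier in free energy (harmonic, 1 M) above the separated molecules at ωB97M-V/def2-TZVP//B3LYP-D3(BJ)/def2-SVP in the gas phase. With the other handling, it gives a 38.2 kcal/mol barrier in free energy (low modes after Grimme, 1 M) above the separated molecules at ωB97M-V/def2-TZVP//B3LYP-D3(BJ)/def2-SVP in the gas phase.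

What happens when the functional changes and the structures stay? On the geometries optimised at B3LYP-D3(BJ)/def2-SVP, the saddle point's and those of the minima on both sides, the barrier in electronic energy above the separated molecules in the gas phase comes to 20.9 kcal/mol at B3LYP-D3(BJ)/def2-SVP, 28.1 kcal/mol at M06-2X/def2-TZVP, 24.5 kcal/mol at ωB97X-D/def2-SVP and 29.8 kcal/mol at ωB97M-V/def2-TZVP. Going from B3LYP-D3(BJ)/def2-SVP to M06-2X/def2-TZVP//B3LYP-D3(BJ)/def2-SVP, in electronic energy in the gas phase, raises the barrier, counted from the separated molecules, by 7.2 kcal/mol. Going from B3LYP-D3(BJ)/def2-SVP to ωB97X-D/def2-SVP//B3LYP-D3(BJ)/def2-SVP, in electronic energy in the gas phase, raises the barrier, counted from the separated molecules, by 3.6 kcal/mol.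

What does a surrounding continuum do? Going from the gas phase to a conductor-like polarizable continuum model of acetonitrile at B3LYP-D3(BJ)/def2-SVP, in electronic energy, raises the barrier, counted from the separated molecules, by 2.2 kcal/mol. Going from the gas phase to the SMD (solvation model based on density) continuum model of acetonitrile at B3LYP-D3(BJ)/def2-SVP, in electronic energy, raises the barrier, counted from the separated molecules, by 1.1 kcal/mol. Going from the gas phase to a conductor-like polarizable continuum model of toluene at B3LYP-D3(BJ)/def2-SVP, in electronic energy, raises the barrier, counted from the separated molecules, by 1.3 kcal/mol. Going from the gas phase to the SMD (solvation model based on density) continuum model of toluene at B3LYP-D3(BJ)/def2-SVP, in electronic energy, moves the barrier, counted from the separated molecules, by 0.6 kcal/mol, which counts as about the same.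

Where does the step lead? The path ends on a 7.1 kcal/mol reaction energy in electronic energy between the minima at the two ends of the path at ωB97M-V/def2-TZVP//B3LYP-D3(BJ)/def2-SVP in the gas phase. The calculation also has a 9.8 kcal/mol reaction energy in electronic energy between the minima at the two ends of the path at B3LYP-D3(BJ)/def2-SVP in the gas phase. The two sides show a 4.0 kcal/mol reaction energy in electronic energy between the separate, relaxed molecules of the two sides at ωB97M-V/def2-TZVP//B3LYP-D3(BJ)/def2-SVP in the gas phase. The blind forecast of 5.0 kcal/mol for the reaction energy in electronic energy between the separate, relaxed molecules of the two sides at ωB97M-V/def2-TZVP//B3LYP-D3(BJ)/def2-SVP in the gas phase lies 1.0 kcal/mol over the calculated value and counts as a hit.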